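`Cl[C:9]#[N+:7][O-:6].C/[N:2]=[CH:5]/CC(F)F`

Four molecules that differ in one group on C9 each add to the same imine: what else changes from member to member along with the height of the barrier?

What do all four reactions share? The reaction as drawn for the chloro member is `Cl[C:9]#[N+:7][O-:6].C/[N:2]=[CH:5]/CC(F)F>>C[N:2]1[C:9](Cl)=[N:7][O:6][C@@H:5]1CC(F)F`. On the left stand a nitrile oxide and an imine; on the right stands one molecule with a ring. In the nitrile oxide, C9 is triply bonded to N7, N7 carries the formal plus charge, and O6, at the other end of the chain, carries the formal minus charge. In the imine, N2 bears a methyl group and is doubly bonded to C5. C5 bears one hydrogen and a chain made of a methylene and a carbon with two fluorines. Two bonds form: C9-N2 and O6-C5. N2-C5 drops to a single bond. In the product, C9-N7 is drawn as a double bond, and the formal charges are gone. N2 now has three single bonds, to the methyl group, to C5 and to C9, and C5 carries four different neighbours. The drawn product has a ring of five atoms, in the sequence N2, C9, N7, O6, C5. At the transition state of each member, the reacting atoms form a ring of five atoms.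

What differs, and where does it sit? The imine `C/N=C/CC(F)F` is the same throughout. The four nitrile oxides are `[O-:6][N+:7]#[C:9]Cl`, `[O-:6][N+:7]#[C:9]C(F)(F)F`, `C[C:9]#[N+:7][O-:6]` and `C=C[C:9]#[N+:7][O-:6]`. The group that differs is bonded directly to C9, an atom that takes one of the new bonds, and C9 lies two bonds from O6, which takes the other. In the product this group stands on the ring as a substituent and is itself no part of the ring. All four members share the ring size and the new bonds, and the drawn grouping rests on the atom attached to C9: chlorine in the chloro member, carbon in the other three. Among those three, that carbon bears three fluorines in the trifluoromethyl member and three hydrogens in the methyl member. In the vinyl member it bears one hydrogen and a double bond to a methylene end.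

How high is the barrier for each member? For the energies that come next, unless something else is named, barriers are counted from the separated molecules and given in electronic energy, in the gas phase, at ωB97M-V/def2-TZVP//B3LYP-D3(BJ)/def2-SVP. Computed side by side, the barrier in electronic energy above the separated molecules at ωB97M-V/def2-TZVP//B3LYP-D3(BJ)/def2-SVP in the gas phase for the chloro member, 6.2 kcal/mol, and that for the trifluoromethyl member, 7.1 kcal/mol, are about the same. For the remaining two, the calculation has it that the barrier in electronic energy above the separated molecules at ωB97M-V/def2-TZVP//B3LYP-D3(BJ)/def2-SVP in the gas phase for the methyl member, 9.7 kcal/mol, is higher than that for the vinyl member, 7.8 kcal/mol. Over the four members the calculation finds a range of 3.5 kcal/mol between the lowest and the highest value of the barrier in electronic energy above the separated molecules at ωB97M-V/def2-TZVP//B3LYP-D3(BJ)/def2-SVP in the gas phase in the series.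

How do the two sides of the equation compare in energy? In the calculation, in rising order of the reaction energy in electronic energy between the separate, relaxed molecules of the two sides at ωB97M-V/def2-TZVP//B3LYP-D3(BJ)/def2-SVP in the gas phase: the chloro member, -55.9 kcal/mol; the trifluoromethyl member, -50.6 kcal/mol; the methyl member, -46.9 kcal/mol; the vinyl member, -44.4 kcal/mol. Does the reaction energy go along with the barrier here?

Among the four members, in three of the four pairs that differ in both, the lower barrier in electronic energy above the separated molecules at ωB97M-V/def2-TZVP//B3LYP-D3(BJ)/def2-SVP in the gas phase goes with the lower reaction energy between the separate, relaxed molecules of the two sides, in the other one with the higher.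

Next comes the saddle point itself. Bond orders and charges enter from here on, and by bond order is meant the Wiberg bond order in the IAO basis, by charge the IAO charge, at B3LYP-D3(BJ)/def2-SVP. Where on the path does the saddle point lie? The transition state is early in all four members.

What do the two new bonds look like at that point? Start with the new bond at C9: in rising order of the length of C9-N2 at the transition state: the trifluoromethyl member, 1.94 Å; the methyl member, 2.01 Å, and the vinyl member, 2.02 Å, about the same; the chloro member, 2.06 Å. At the oxygen end, in rising order of the length of O6-C5 at the transition state: the methyl member, 2.46 Å; the vinyl member, 2.53 Å; the chloro member, 2.65 Å; the trifluoromethyl member, 3.11 Å. Within a single member the two new bonds can be set against each other: C9-N2 is further along than O6-C5 at the transition state of the trifluoromethyl member. Does the length of O6-C5 at the transition state go along with the barrier?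

Among the four members, in every pair that differs in both, the lower barrier in electronic energy above the separated molecules at ωB97M-V/def2-TZVP//B3LYP-D3(BJ)/def2-SVP in the gas phase goes with the longer O6-C5 distance at the transition state.

Charges are the remaining question. C9 carries the group that differs from member to member. What charge does it bear at the transition state? By the calculation, in rising order of the charge on C9 at the transition state: the trifluoromethyl member, -0.03 e, and the chloro member, -0.02 e, about the same; the vinyl member, 0.08 e, and the methyl member, 0.09 e, about the same. Does the charge on C9 at the transition state go along with the barrier?

Among the four members, in every pair that differs in both, the lower barrier in electronic energy above the separated molecules at ωB97M-V/def2-TZVP//B3LYP-D3(BJ)/def2-SVP in the gas phase goes with the more negative charge on C9 at the transition state; in one further pair the barrier differs though that charge does not.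

N2 is the atom at the other end of the new bond from C9. What charge does it bear? At the computed saddle points, in rising order of the charge on N2 at the transition state: the methyl member, -0.23 e, and the vinyl member, -0.22 e, and the chloro member, -0.21 e, about the same; the trifluoromethyl member, -0.16 e.

What of the two atoms joined by the other new bond? O6 is the atom with the formal minus charge in the drawing. The calculation gives a charge of -0.40 e on O6 at the transition state of the chloro member and a charge of -0.39 e on O6 at the transition state of the trifluoromethyl member. The same atom carries a charge of -0.41 e on O6 at the transition state of the methyl member and a charge of -0.39 e on O6 at the transition state of the vinyl member. C5, the atom that receives O6, has a charge of 0.05 e on C5 at the transition state of the chloro member and a charge of 0.05 e on C5 at the transition state of the trifluoromethyl member. For the two others it has a charge of 0.05 e on C5 at the transition state of the methyl member and a charge of 0.05 e on C5 at the transition state of the vinyl member.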